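Let us start with what is drawn on the board. One partner is propene, `C[CH:8]=[CH2:4]`: C8 carries the methyl group and C4 is the terminal methylene end. The other partner is `C=[CH:6][N:1](N)O`: N1 bears an amino group and a hydroxy group, and it is attached to C6, the inner carbon of a vinyl group. The product is `C=[CH:6][CH:8](C)[CH2:4][N:1](N)O`. Reading across the arrow, C8-C6 forms, C4-N1 forms, and N1-C6 breaks. The alkene bond C8-C4 drops to a single bond, while the vinyl double bond at C6 is drawn unchanged on both sides. In effect the alkene slips in between nitrogen and its vinyl carbon, and the reacting atoms C6, N1, C4 and C8 form a ring of four atoms at the transition state.

What would one say from the structures alone? A forecaster reasoned that a four-centre exchange of this kind has nothing to help it, so the barrier should be very high. It reasoned that the two lone-pair substituents on N1 would let the nitrogen depart from C6, and, mistakenly, that the vinyl group could take up the positive charge left there; a vinyl cation cannot spread its charge into its own π bond, and those lone pairs would instead stabilise a positive charge on nitrogen. The forecaster pictured C8 reaching toward C6 while N1-C6 lengthens, and it expected N1 to swing over to C4 only afterwards. From this the forecaster concluded that N1-C6 would change before C4-N1. It also expected a late transition state. The forecaster thought that the nitrogen transfer would be a second, distinct motion, so that the path would run in two stages.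

Now we walk the path. Two conventions before any number goes on the board: the level is B3LYP-D3(BJ)/def2-SVP in the gas phase and the energies are given in electronic energy, unless something else is named; a barrier is counted from the complex of the two partners. Also, bond orders are Wiberg bond orders in the IAO basis and charges are IAO charges.

The place to look is the top of the profile, and there we want all three bonds of the exchange side by side, the two new contacts and the old link of nitrogen to the vinyl carbon. In the calculation, 38% into the stretch of the path in which the bonds change, the electronic energy at B3LYP-D3(BJ)/def2-SVP in the gas phase stands at 59.3 kcal/mol above the complex of the two partners; C8-C6 is 2.19 Å long (bond order 0.35), C4-N1 is 1.66 Å long (0.68), N1-C6 is 1.52 Å long (0.88). This is the saddle point itself: the transition state comes at 38% of the stretch of the path in which the bonds change. On its position, the blind forecast that the transition state would be late does not hold: judged by how far the bond changes have come, the transition state is central.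

How high is that? The climb comes out as a 59.3 kcal/mol barrier in electronic energy above the complex of the two partners at B3LYP-D3(BJ)/def2-SVP in the gas phase. A single-point energy on the same geometry yields a 61.9 kcal/mol barrier in electronic energy above the complex of the two partners at ωB97M-V/def2-TZVP//B3LYP-D3(BJ)/def2-SVP in the gas phase. For the height, the blind forecast of 55.0 kcal/mol for the barrier in electronic energy above the complex of the two partners at B3LYP-D3(BJ)/def2-SVP in the gas phase came out 4.3 kcal/mol too low.

Which of the two bonds at nitrogen moves when? C4-N1 reaches half of its change at 30% of the stretch of the path in which the bonds change, and N1-C6 reaches half of its change at 65% of that stretch. As to the sequence, the blind forecast that N1-C6 would change before C4-N1 along the path does not hold: along the path N1-C6 lags behind C4-N1. The carbon-carbon bond has its own mark on the same scale: C8-C6 reaches half of its change at 47% of the stretch of the path in which the bonds change.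

Does the nitrogen transfer stand apart as a separate act? The blind forecast that the path would run in two stages does not hold: the path has a single stage.

What remains is the product end of the stretch, where we look again at the same three distances, and in particular at how far N1 now stands from C6. At that end, 99% into the stretch of the path in which the bonds change, the electronic energy at B3LYP-D3(BJ)/def2-SVP in the gas phase stands at 14.1 kcal/mol above the complex of the two partners; C8-C6 is 1.55 Å long (bond order 0.99), C4-N1 is 1.44 Å long (0.98), N1-C6 is 2.15 Å long (0.13).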